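The forecaster thought of a four-center event on seeing the two molecules, with only four electrons to carry it. It reasoned that the reacting atoms would be forced into a roughly rectangular arrangement with poor overlap. Such a step should be costly, and the forecaster expected no relief of the kind that a six-electron arrangement would give. The forecaster argued that the amino group and the hydroxyl group would push electron density in opposite directions along the alkene, so that the two would partly cancel and the alkene would be polarized only weakly. The forecaster judged that a nitrogen-nitrogen single bond should be cheap to break among single bonds, and it thought that this would keep the cost from climbing further. Contacts between the polar hydrogens of one molecule and the nitrogens of the other were expected to stabilise the complex, which should add to a barrier counted from that complex. At the saddle point the forecaster pictured the nitrogen-nitrogen bond as stretched but not gone. The forming bond from the imine nitrogen was expected to be of like length, so that making and breaking would be balanced and the transition state would sit in the middle of the path.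

Now let us put the structures on the board and go through what the calculation has for each of these items. To fix the names, partner A is `N/[CH:7]=[CH:9]\O`, which bears C7 and C9, and partner B is `C=[N:6][NH:2]C`, which bears N2 and N6. As drawn, the whole change is `C=[N:6][NH:2]C.N/[CH:7]=[CH:9]\O>>C=[N:6][CH:9](O)[CH:7](N)[NH:2]C`. N2-C7 forms and N6-C9 forms, while N2-N6 breaks, and the methylene imine end of partner B is drawn the same on both sides. The reacting atoms N2, N6, C9 and C7 make a ring of four atoms at the transition state.

We begin with geometry, and with the bond from the imine nitrogen to the carbon that bears the hydroxyl group. The optimised saddle point has an N6-C9 distance of 1.46 Å at the transition state, and the same bond shows an N6-C9 distance of 1.46 Å at the product end of the path. On that distance, the blind forecast of 2.05 Å for N6-C9 at the transition state came out 0.59 Å too long.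

Next we look at the nitrogen-nitrogen bond. It starts with an N2-N6 distance of 1.34 Å at the reactant end of the path, and at the saddle point we find an N2-N6 distance of 1.51 Å at the transition state. The forecast of 1.95 Å for N2-N6 came out 0.44 Å too long.

The remaining corner of the ring is the amine nitrogen and the carbon that bears the amino group, and there N2-C7 at the transition state, 2.11 Å, is longer than N6-C9, 1.46 Å. What moves at the saddle point, then? The calculation finds a single imaginary frequency of 400i cm-1; in it N2-C7 makes up 64% of the stretching of the three forming and breaking bonds in the imaginary mode, and N2-N6 makes up 34% of the stretching of the three forming and breaking bonds in the imaginary mode.

How far has each bond come? One convention before we answer: by bond order is meant the Wiberg bond order in the IAO basis, by charge the IAO charge, at B3LYP-D3(BJ)/def2-SVP. Counted that way, N6-C9 has made 96% of its change in bond order at the transition state, whereas N2-C7 has made 37% of its change in bond order. For the breaking bond, N2-N6 has made 29% of its change in bond order. The making of N6-C9 thus runs ahead of the breaking of N2-N6, whereas the forecaster had expected the two to be balanced. Over the whole set, the three forming and breaking bonds have made 54% of their change in bond order on average. As to where the saddle point lies on the path, the blind forecast that the transition state would be central holds: the transition state is central. For the course of the path itself, the path runs in two stages through a single transition state, with no minimum between them. Electrons also pass between the molecules on the way: partner A has given up 0.48 e of charge at the transition state.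

That leaves the energy, and we need to agree on how it is counted: barriers are counted from the complex of the two partners; unless something else is named they are given in electronic energy, in the gas phase, at ωB97M-V/def2-TZVP//B3LYP-D3(BJ)/def2-SVP. The change from one end of the path to the other comes out as a -22.4 kcal/mol reaction energy in electronic energy between the minima at the two ends of the path at ωB97M-V/def2-TZVP//B3LYP-D3(BJ)/def2-SVP in the gas phase. For the climb we have three functionals on the same structures: keeping the structures of the saddle point and of the minima on both sides as B3LYP-D3(BJ)/def2-SVP gave them, the barrier in electronic energy above the complex of the two partners in the gas phase is 64.9 kcal/mol at B3LYP-D3(BJ)/def2-SVP, 65.6 kcal/mol at M06-2X/def2-TZVP and 64.2 kcal/mol at ωB97M-V/def2-TZVP. Regarding the height of that climb, the blind forecast of 48.0 kcal/mol for the barrier in electronic energy above the complex of the two partners at ωB97M-V/def2-TZVP//B3LYP-D3(BJ)/def2-SVP in the gas phase came out 16.2 kcal/mol too low.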